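The sulfur of `CCC(=O)N=S(CC)CC` carries two ethyl groups and a doubly bonded nitrogen, and that nitrogen bears a propanoyl group, attached through its carbonyl carbon. The reaction as drawn is `CCC(=O)[N:4]=[S:6](CC)[CH2:3][CH3:2]>>CCC(=O)[NH:4][S:6]CC.[CH2:3]=[CH2:2]`. As drawn, from left to right, this step is a syn elimination of a sulfilimine over five centres, the nitrogen taking the beta hydrogen, giving an alkene and a sulfenamide. The two ethyl groups on S6 are identical as drawn, and the labels mark one of them: its methylene carbon C3 is bonded to S6, and its methyl carbon C2 bears the hydrogen H2. The nitrogen N4 stands on S6 and bears no hydrogen in the reactant. Two bonds break, H2-C2 and C3-S6, and one bond forms, H2-N4. C2-C3 rises to a double bond, and these two carbons leave as the alkene `[CH2:3]=[CH2:2]`. In the sulfenamide `CC[S:6][NH:4]C(=O)CC`, N4 bears the former H2, the propanoyl group and a single bond to sulfur, and S6 bears one ethyl group. Counted from the reactant at its lowest located minimum: electronic energies, gas phase, geometries from B3LYP-D3(BJ)/def2-SVP throughout. +1.6 kcal/mol: by so much this step's barrier moves from M06-2X/def2-TZVP, 34.2 kcal/mol, to ωB97M-V/def2-TZVP, 35.8 kcal/mol. The moves of 95 steps computed alike in its class have the median +1.2 kcal/mol; the middle eight tenths reach from +0.8 kcal/mol to +1.6 kcal/mol: this step lies at the upper edge of that span. For a next step computed alike expect the barrier at ωB97M-V/def2-TZVP within 0.4 kcal/mol of its barrier at M06-2X/def2-TZVP plus the class's median: the sum lay that near in eight of ten or more of the steps counted. By themselves this step's two barriers differ by 1.6 kcal/mol; the class's median added gives a sum of 35.4 kcal/mol, 0.4 kcal/mol away: within the allowance. The 95 steps counted include this step.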